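Which bonds have to be made and broken in the step `CC(=O)[N-:8][N+:7](C)=[CH2:1].CN(C)C(=O)[C:4]#[CH:5]>>CC(=O)[N:8]1[N:7](C)[CH2:1][CH:5]=[C:4]1C(=O)N(C)C`?

The step drawn here, read from left to right, is a 1,3-dipolar cycloaddition of an azomethine imine to an alkyne.

Two bonds form: C1-C5 joins the methylene carbon of the azomethine imine to the terminal alkyne carbon, and N8-C4 joins the nitrogen N8 to the internal alkyne carbon. No bond breaks outright. C1-N7, double in the azomethine imine, drops to a single bond, and C5-C4, triple in the alkyne, is a double bond in the product. The left side holds two molecules, the right side one. The first molecule, `[CH2:1]=[N+:7](C)[N-:8]C(C)=O`, is the azomethine imine, drawn with a formal positive charge on N7 and a formal negative charge on N8. The second, `[CH:5]#[C:4]C(=O)N(C)C`, is a terminal alkyne. At the reacting atoms, N8 carries an acetyl group, N7 a methyl group and C1 two hydrogens, while C4 carries the dimethylamide group through its carbonyl carbon and C5 one hydrogen. The product, `CC(=O)[N:8]1[C:4](C(=O)N(C)C)=[CH:5][CH2:1][N:7]1C`, is a five-membered ring of two nitrogens and three carbons. The formal charges on N7 and N8 are gone in this ring.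

Both reaction energies are differences between the separate, relaxed molecules of the two sides, product side less reactant side; the geometries, the harmonic frequencies and the energies all come from one level, B3LYP-D3(BJ)/def2-SVP in the gas phase; the class is one in which two molecules become one. The correction of this step is +4.2 kcal/mol: its reaction energy is -65.5 kcal/mol in electronic energy and -61.3 kcal/mol with zero-point energy. Every vibration keeps some energy even at absolute zero, its zero-point energy; one molecule made from two has more vibrations than the two had together. Whatever the class, over 22,029 computed steps in which two molecules become one, the largest with 28 non-hydrogen atoms, the corrections have their median at +4.5 kcal/mol; +3.4 kcal/mol to +5.6 kcal/mol holds four in five; for a similar step of a class not counted here: add 4.5 kcal/mol to its electronic reaction energy; margin 1.1 kcal/mol. That count is mostly of cycloadditions, though, and a whole class of any kind can lie outside its margin. The 137 steps counted for this class have their median correction at +4.4 kcal/mol, and four in five of the corrections lie between +4.0 kcal/mol and +4.7 kcal/mol; the step told here stands inside that range. With the class known, add 4.4 kcal/mol to a further step's electronic reaction energy to get the one with zero-point energy, with a margin of 0.4 kcal/mol, as far as that range reaches from the median; such a margin covers the correction alone and says nothing of how accurate either reaction energy is. For this step the coarser estimate is -61.0 kcal/mol, the computed value -61.3 kcal/mol: 0.3 kcal/mol away, inside the coarser rule's margin of 1.1 kcal/mol. Worked with the class's median, -65.5 kcal/mol plus 4.4 kcal/mol comes to -61.1 kcal/mol, 0.2 kcal/mol from the computed -61.3 kcal/mol, inside the class's margin of 0.4 kcal/mol; on this step the class's rule is the closer of the two.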